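Start with the bonds you have to make and change in this reaction: `O=C1CC[N+:4](=[CH2:6])[N-:3]1.C[Se][CH:9]=[CH2:7]>>C[Se][C@@H:9]1[CH2:6][N:4]2CCC(=O)[N:3]2[CH2:7]1`. C6-C9 forms and N3-C7 forms, and those two are the new bonds. C6-N4 drops to a single bond. C9-C7 drops to a single bond.

As drawn, from left to right, this step is a 1,3-dipolar cycloaddition of an azomethine imine to an alkene.

Look at the left-hand partner, `[CH2:6]=[N+:4]1CCC(=O)[N-:3]1`. It carries a five-membered ring. Two nitrogens stand side by side in that ring, N3 and N4. N4 bears the formal positive charge and a double bond out to the methylene carbon C6, while N3 bears the formal negative charge and is joined to the carbonyl carbon. Now take the right-hand partner, `[CH2:7]=[CH:9][Se]C`. Here you have an alkene with two carbons: C9 bears the methylseleno group and one hydrogen, and C7 is the methylene end. The selenium also carries a methyl group.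

Now read the labels across the arrow to `C[Se][C@@H:9]1[CH2:6][N:4]2CCC(=O)[N:3]2[CH2:7]1`. C6 is bonded to C9 there and C7 is bonded to N3, so a new ring closes through N3 and N4. In that ring, C6 and C7 are methylene carbons with C9 between them, and the methylseleno group stays on C9. The formal charges on N3 and N4 are gone in the drawn product. The transition state on this path has the endo shape, with methylseleno as the reference group.

For the energies, unless the sentence names something else, read every energy as electronic energy at B3LYP-D3(BJ)/def2-SVP in the gas phase and every barrier as measured from the complex of the two partners. For the bonds, the bond orders are of Wiberg's kind, in the IAO basis.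

Put your eye on the two gaps that have to close. Where do C6, C9, N3 and C7 stand on the climb? 27% of the way along the stretch of the path in which the bonds change, the electronic energy at B3LYP-D3(BJ)/def2-SVP in the gas phase lies 9.9 kcal/mol above the complex of the two partners; C6-C9 measures 2.56 Å (bond order 0.12), N3-C7 measures 2.43 Å (0.13).

Where does the transition state lie? The transition state lies at 50% of the stretch of the path in which the bonds change. How high is it? The climb comes out as a 14.4 kcal/mol barrier at B3LYP-D3(BJ)/def2-SVP in the gas phase, in electronic energy, above the complex of the two partners. Beside it stands a 16.6 kcal/mol barrier at ωB97M-V/def2-TZVP//B3LYP-D3(BJ)/def2-SVP in the gas phase, in electronic energy, above the complex of the two partners.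

Is this transition state early or late? Early or late is judged here by the bond orders: on average the two forming bonds have come 37% of their way at the transition state (early under 40%, late over 60%), which makes it early; the place on the way, in per cent of the stretch, is a second measure. The path has a single stage.

How long are C6-C9 and N3-C7 on the other side of the transition state? 97% of the way along the stretch of the path in which the bonds change, the electronic energy at B3LYP-D3(BJ)/def2-SVP in the gas phase lies 18.0 kcal/mol below the complex of the two partners; C6-C9 measures 1.59 Å (bond order 0.95), N3-C7 measures 1.60 Å (0.90). From the point at 97% of that stretch the energy has 15.2 kcal/mol yet to fall to the minimum at the product end of the path. The calculation gives a reaction energy of -33.2 kcal/mol at B3LYP-D3(BJ)/def2-SVP in the gas phase, in electronic energy, between the minima at the two ends of the path.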